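What can be read off the drawings before any number is asked for? The azide `C[Si](C)(C)[N:3]=[N+:1]=[N-:8]` carries a trimethylsilyl group on N3, has N1 in the middle with a formal positive charge, and ends in the bare N8 with a formal negative charge. The alkene `O=[N+]([O-])[CH:2]=[CH2:7]` carries a nitro group on C2, and C7 is a plain methylene end. Each partner has one substituted end and one unsubstituted end, so there are two ways to lay them against each other.

Which bonds does each way make? On the substituted carbon at substituted nitrogen path, N3-C2 forms and N8-C7 forms, and the ring in `C[Si](C)(C)[N:3]1[N:1]=[N:8][CH2:7][C@@H:2]1[N+](=O)[O-]` has the nitro-bearing carbon beside the silylated nitrogen. On the substituted carbon at terminal nitrogen path, N3-C7 forms and N8-C2 forms, giving `C[Si](C)(C)N1C[C@@H]([N+](=O)[O-])N=N1`, where the methylene carbon is the neighbour of the silylated nitrogen. On both paths the reacting atoms close a ring of five atoms at the transition state.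

What would one say from the structures alone? The forecaster reasoned that the filled frontier orbital of the azide would be concentrated on the silylated nitrogen. It reasoned that the empty orbital of the alkene would be concentrated on the methylene end. The forecaster inferred that these two atoms should bond in the leading interaction, which would send the terminal nitrogen to the nitro-bearing carbon. It thought that keeping the silyl group and the nitro group apart should help the same pairing. The forecaster expected that the substituted carbon at terminal nitrogen path would have the lower barrier, by a clear gap.

To test that, a common zero and a common method have to be fixed: barriers are counted from the separated molecules; unless something else is named they are given in electronic energy, in the gas phase, at ωB97M-V/def2-TZVP//B3LYP-D3(BJ)/def2-SVP. On the two barriers: the blind forecast that the substituted carbon at terminal nitrogen path would have the lower barrier does not hold: the barrier in electronic energy above the separated molecules at ωB97M-V/def2-TZVP//B3LYP-D3(BJ)/def2-SVP in the gas phase on the substituted carbon at terminal nitrogen path, 16.3 kcal/mol, and that on the substituted carbon at substituted nitrogen path, 17.2 kcal/mol, are about the same. How wide is the gap? In the calculation, the barrier in electronic energy above the separated molecules at ωB97M-V/def2-TZVP//B3LYP-D3(BJ)/def2-SVP in the gas phase of the substituted carbon at substituted nitrogen path and that of the substituted carbon at terminal nitrogen path lie 0.9 kcal/mol apart, which counts as about the same. As for a verdict between them, the substituted carbon at terminal nitrogen path and the substituted carbon at substituted nitrogen path lie too close to name a winner.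

What do the saddle points themselves look like? A measure of bonding is needed for that: the bond orders are of Wiberg's kind, in the IAO basis, at B3LYP-D3(BJ)/def2-SVP. On one path, N3-C2 has made 35% of its change in bond order at the transition state of the substituted carbon at substituted nitrogen path, and N8-C7 has made 47% of its change in bond order. On the other, N3-C7 has made 47% of its change in bond order at the transition state of the substituted carbon at terminal nitrogen path, and N8-C2 has made 33% of its change in bond order. Set side by side, the two paths are about the same in the mean share of their change in bond order that the two forming bonds have made and the synchronicity, all at the transition state.

Do the products differ where the barriers do not? The computed answer is that the reaction energy in electronic energy between the separate, relaxed molecules of the two sides at ωB97M-V/def2-TZVP//B3LYP-D3(BJ)/def2-SVP in the gas phase on the substituted carbon at terminal nitrogen path, -24.1 kcal/mol, is higher than that on the substituted carbon at substituted nitrogen path, -29.1 kcal/mol.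

One question remains: what do the barriers look like at the level of the geometries themselves? There, the barrier in electronic energy above the separated molecules at B3LYP-D3(BJ)/def2-SVP in the gas phase on the substituted carbon at terminal nitrogen path, 11.0 kcal/mol, and that on the substituted carbon at substituted nitrogen path, 10.1 kcal/mol, are about the same.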